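An acetyl group and a cyano group sit on the same nitrogen in `C[C:6](=O)[N@H+:9]([O-:4])[C:3]#N>>C[C:6](=O)[NH:9][O:4][C:3]#N`.

In this step a carbon-oxygen bond forms and a carbon-nitrogen bond breaks; the steps of its class, steps that start from one molecule, taken from a public data set and computed anew, all share this pattern of bonds between the same elements. In the steps of one class the same bonds change and the same ones share an atom; the members have at most 10 non-hydrogen atoms.

What is the reactant? Its centre is N9, drawn with four different neighbours: the carbonyl carbon C6 of the acetyl group, the cyano carbon C3, the oxygen O4 and a hydrogen. The drawing fixes the configuration at this stereocentre. N9 carries a formal positive charge and O4, bonded to it, a formal negative charge, in a molecule that is neutral overall.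

What sits at the two carbons on N9? C3 is triply bonded to an unlabelled nitrogen. C6 bears a methyl group and a carbonyl oxygen.

Which drawn bonds change, and between which atoms? O4-C3 forms and N9-C3 breaks. C3 is the atom that these two bonds share, and it is bonded to N9 in the reactant and to O4 in the product.

What is new in the product? The drawn product has an open chain with the new O4-C3 link, and the formal charges on N9 and O4 are absent from it. O4 now bears the cyano group and N9, while N9 bears C6, O4 and its hydrogen.

B3LYP-D3(BJ)/def2-SVP for energies, geometries and harmonic frequencies alike, an ideal gas at 298.15 K and 1 atm; in this class one molecule passes through the saddle point, and barriers count from the minimum at the reactant end of the path. The Gibbs free energy of activation is the electronic barrier plus the changes in zero-point energy and thermal enthalpy, plus the entropy term, which is minus the temperature times the change in entropy. A correction of +0.2 kcal/mol leads from this step's barrier of 17.7 kcal/mol in electronic energy to 17.9 kcal/mol in free energy. By itself the entropy term is +0.9 kcal/mol: on one molecule's way to the saddle point, translation and nearly all rotation stay as they were. 137 steps counted for the class: a median correction of -2.3 kcal/mol, four in five between -3.4 kcal/mol and -0.6 kcal/mol; this step's correction lies over that range. For a further step of the class: its electronic barrier less 2.3 kcal/mol, margin 1.7 kcal/mol: enough in at least four of five counted steps. Checked on this step itself: 15.4 kcal/mol from the rule, 17.9 kcal/mol from the calculation, a distance of 2.5 kcal/mol, outside the margin.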